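`N[c:4]1[n:2][o:8][cH:9][cH:5]1`

A: What does it do to the ring opening of an isoxazole into acetylene and a nitrile oxide when the methyl group on C4 is exchanged for an amino group?

B: Draw both before we count anything.

A: The amino member is `N[c:4]1[n:2][o:8][cH:9][cH:5]1>>[CH:9]#[CH:5].N[C:4]#[N+:2][O-:8]`, the methyl member `C[c:4]1[n:2][o:8][cH:9][cH:5]1>>C[C:4]#[N+:2][O-:8].[CH:9]#[CH:5]`. In each, a ring of five atoms comes apart: C4-C5 breaks and O8-C9 breaks. C5 and C9 leave as acetylene, and C4, N2 and O8 stay behind as the nitrile oxide.

B: And where does the varied group sit relative to that?

A: Directly on C4, an atom that gives up one of its ring bonds. O8-C9 lies on the other side of the ring, with N2 and O8 in between.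

B: Then three things are open. How high is each barrier? Does the bond at C4 look different at the saddle point? Does the remote bond notice anything?

A: For the energies a convention is needed: what follows is electronic energy at ωB97M-V/def2-TZVP on geometries from B3LYP-D3(BJ)/def2-SVP in the gas phase wherever nothing else is named, with each barrier counted from the minimum at the reactant end of the path. At this level of theory, going from the methyl member to the amino member raises the barrier by 3.8 kcal/mol, from 99.5 kcal/mol to 103.3 kcal/mol.

B: Now the saddle points. The group stands on C4. C4-C5 is the bond I ask about at once.

A: By the optimised geometries, C4-C5 at the transition state of the methyl member, 2.21 Å, is shorter than that bond at the transition state of the amino member, 2.32 Å.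

B: And O8-C9, and how far the two bonds have changed?

A: A word on the measure: by bond order is meant the Wiberg bond order in the IAO basis, at B3LYP-D3(BJ)/def2-SVP. At this level, the two members are about the same in the O8-C9 distance, the mean share of their change in bond order that the two breaking bonds have made and the synchronicity, all at the transition state.

B: Where on the path do these saddle points lie?

A: According to the calculation, the transition state is late in both members. Within the amino member the calculation finds that O8-C9 and C4-C5 are about equally far along at the transition state of the amino member.

B: For the methyl member I leave the order of its two bonds open. Where does the step end in each case?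

A: The products are the same acetylene plus a nitrile oxide that carries the varied group on C4. At this level, the reaction energy in electronic energy between the minima at the two ends of the path at ωB97M-V/def2-TZVP//B3LYP-D3(BJ)/def2-SVP in the gas phase for the amino member, 91.1 kcal/mol, is higher than that for the methyl member, 81.1 kcal/mol.

B: Two quantities differ between the members, then, besides the barrier itself. Which C4-C5 distance comes with the lower barrier in this pair?

A: In this pair the lower barrier at ωB97M-V/def2-TZVP goes with the shorter C4-C5 distance at the transition state.

B: Now the reaction energies.

A: In this pair the lower barrier goes with the lower reaction energy between the minima at the two ends of the path.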